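Here is the drawing: `C[S:4]CC1OCCO1.[CH3:6][Br:7]>>C[S@@+:4](CC1OCCO1)[CH3:6].[Br-:7]`. The forecaster thought of a neutral sulfur reaching for a methyl carbon, with bromide leaving. The step drawn here, read from left to right, is a bimolecular alkylation of a sulfide by an alkyl halide to a sulfonium salt. Partner A is `C[S:4]CC1OCCO1`, which bears S4, and partner B is `[CH3:6][Br:7]`, which bears C6 and Br7.

My own reading of the drawing comes next. I keep it to what the lines show. S4 carries a methyl group on one side. On the other side it carries a methylene. That methylene is joined to a five-membered ring with two oxygens. S4 has no formal charge on the left. Two bonds change, and I name them. S4-C6 forms. C6-Br7 breaks. On the right, S4 carries a formal positive charge and Br7 is a bromide anion. The methyl group of partner B now sits on S4.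

Now I follow the forecaster's line of thought, one step at a time. The forecaster reasoned that the two ring oxygens would pull on the lone pairs of S4 through the bonds. It thought the effect would be small. The forecaster judged that the methyl carbon would offer no obstacle. The forecaster argued that a soft sulfur should suit a soft carbon-bromine bond. The forecaster expected charge to separate along the path. It reasoned that the polar medium should ease the transition state. From these points it guessed a barrier for a neutral sulfide and a methyl halide in a polar medium.

The geometry came next for the forecaster. It reasoned that a methyl transfer between two heavy atoms should be roughly symmetric in bond extension. It guessed one length for the sulfur-carbon contact and one for the stretched carbon-bromine bond. It expected the forming bond to be partly made and the breaking bond to be well extended. It concluded that the transition state would be central.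

I keep those guesses in mind and open the calculation. Geometry goes ahead of energy. That is my order, and I stick to it.

I begin with the new bond. The path ends with S4-C6 measuring 1.81 Å at the product end of the path. The optimised saddle point has S4-C6 measuring 2.42 Å at the transition state. The forecast of 2.32 Å for S4-C6 was 0.10 Å too short, which counts as a hit.

Now the bond that breaks. The path opens with C6-Br7 measuring 1.97 Å at the reactant end of the path, and the saddle point has C6-Br7 measuring 2.48 Å at the transition state. The forecast of 2.42 Å for C6-Br7 was 0.06 Å too short, which counts as a hit.

Energy now. One convention has to stand ahead of any figure. Unless something else is named, an energy here is an electronic energy at ωB97M-V/def2-TZVP on geometries from B3LYP-D3(BJ)/ma-def2-SVP (with p functions on hydrogen) in a conductor-like polarizable continuum model of acetonitrile, and a barrier is counted from the separated molecules; the geometries were optimised in that medium too. I take two figures in turn. The calculation gives a barrier in electronic energy above the separated molecules at B3LYP-D3(BJ)/ma-def2-SVP (with p functions on hydrogen) in a conductor-like polarizable continuum model of acetonitrile that comes to 11.4 kcal/mol. The figure I judge by is a barrier in electronic energy above the separated molecules at ωB97M-V/def2-TZVP//B3LYP-D3(BJ)/ma-def2-SVP (with p functions on hydrogen) in a conductor-like polarizable continuum model of acetonitrile that comes to 17.5 kcal/mol. The blind forecast of 20.0 kcal/mol for the barrier in electronic energy above the separated molecules at ωB97M-V/def2-TZVP//B3LYP-D3(BJ)/ma-def2-SVP (with p functions on hydrogen) in a conductor-like polarizable continuum model of acetonitrile was 2.5 kcal/mol too high.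

What do the two partners pay at the saddle point? The electronic distortion energy of partner A at B3LYP-D3(BJ)/ma-def2-SVP (with p functions on hydrogen) in a conductor-like polarizable continuum model of acetonitrile, 0.6 kcal/mol, is smaller than that of partner B, 22.4 kcal/mol. Beside those two costs I put an electronic interaction energy of -11.7 kcal/mol between the two distorted partners at the transition state at B3LYP-D3(BJ)/ma-def2-SVP (with p functions on hydrogen) in a conductor-like polarizable continuum model of acetonitrile.

And the far end of the step? There I find a reaction energy in electronic energy between the separate, relaxed molecules of the two sides at ωB97M-V/def2-TZVP//B3LYP-D3(BJ)/ma-def2-SVP (with p functions on hydrogen) in a conductor-like polarizable continuum model of acetonitrile that comes to -8.0 kcal/mol. The path has a single stage.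

Next I look at the electrons. Charges are IAO charges and bond orders are Wiberg bond orders in the IAO basis, at B3LYP-D3(BJ)/ma-def2-SVP (with p functions on hydrogen). For sulfur I set 0.04 e on S4 at the reactant end of the path beside 0.30 e on S4 at the transition state. For bromine I set -0.12 e on Br7 at the reactant end of the path beside -0.62 e on Br7 at the transition state. Now I count by molecule. Partner A has given up 0.36 e of charge at the transition state, and partner B has taken up 0.36 e of charge at the transition state.

One question remains: how far has each bond come? The saddle point has S4-C6 with a bond order of 0.42 at the transition state and C6-Br7 with a bond order of 0.48. S4-C6 has covered 43% of the way to its product bond order, and C6-Br7 has covered 52% of the way to its product bond order. On average the two forming and breaking bonds stand at 47% of their change in bond order. The calculation also gives a synchronicity of 0.90 at the transition state. The blind forecast that the transition state would be central holds: this is a central transition state.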